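Look at what is drawn before you think about anything else. One reactant is `C[OH:7]`: O7 bears a methyl group and the hydrogen H7. The other is `C#[CH:1]`: C1 is one carbon of a triple bond and bears the hydrogen H1, and its neighbour is the second alkyne carbon with a hydrogen of its own. The products are `C#[C:1][O:7]C` and `[H][H]`. The whole step reads `C[OH:7].C#[CH:1]>>C#[C:1][O:7]C.[H][H]`.

Which bonds have to change? Four of them. O7-C1 forms and H7-H1 forms. C1-H1 breaks and O7-H7 breaks. Now trace the reacting atoms round: C1, H1, H7, O7 and back to C1. That is a ring of four atoms, and it is the shape of the transition state. The methyl group and the second alkyne carbon sit next to that ring and are not part of it.

What would you say about this from the structures alone? A forecaster who saw no number tried it. The forecaster reasoned that two strong bonds give way at once in a four-membered ring, with no catalyst or acid-base partner to spread the charge, so the barrier should be very costly. The forecaster thought that the alkyne bond from carbon to hydrogen is among the stiffest of its kind and that the new bond from carbon to oxygen would not repay both old bonds. On the two breaking bonds, the forecaster argued that the hydroxyl bond is the more polar one, and it reasoned that a proton-like H7 would go toward a hydride-like H1. It therefore expected O7-H7 to be further along in loss of bond order than C1-H1. The forecaster pictured both old bonds as well stretched, and it expected the stretched C1-H1 to be the longer of the two.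

Now the saddle point itself. How long are the four bonds there? The calculation gives H7-H1 at 1.14 Å and O7-C1 at 1.45 Å and C1-H1 at 1.28 Å and O7-H7 at 1.31 Å at the transition state. On the breaking bond at carbon: the forecast of 1.45 Å for C1-H1 came out 0.17 Å too long. On the breaking bond at oxygen: the forecast of 1.30 Å for O7-H7 came out 0.01 Å too short, which counts as a hit.

Lengths of different kinds of bond are awkward to set side by side, so you want another yardstick. A word on that yardstick: by bond order is meant the Wiberg bond order in the IAO basis, by charge the IAO charge, at B3LYP-D3(BJ)/def2-SVP on the data set's geometries. For the two forming bonds, the bond order of O7-C1 at the transition state, 0.85, is larger than that of H7-H1, 0.27. For the two breaking bonds, the bond order of C1-H1 at the transition state, 0.55, is larger than that of O7-H7, 0.38. How far has each bond come? On the forming pair: O7-C1 stands at 76% of its change in bond order at the transition state, and H7-H1 stands at 27% of its change in bond order. The calculation also finds that O7-C1 is further along than H7-H1 at the transition state. On the breaking pair: O7-H7 stands at 57% of its change in bond order at the transition state, and C1-H1 stands at 42% of its change in bond order. On these two breaking bonds: the blind forecast that O7-H7 would be further along than C1-H1 at the transition state has the numbers leaning in its favour: they put O7-H7 ahead, though not by enough on every measure for a firm call. And over the whole ring, the four forming and breaking bonds have made 51% of their change in bond order on average at the transition state; the saddle point is central.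

Is there a proton-like and a hydride-like hydrogen in the ring? The calculation puts 0.22 e on H7 at the transition state and 0.00 e on H1, with -0.31 e on O7.

Only now do you ask about energy, and you need the convention: the level is B3LYP-D3/TZVP in the gas phase and the energies are given in electronic energy, unless something else is named; a barrier is counted from the separate reactants, each as the data set optimised it on its own. The saddle point and the energies, at B3LYP-D3/TZVP, come from the RGD1 data set, which assigned the saddle point to this reaction with a trained classifier and reports no path followed from it at a DFT level; ours, on the data set's geometries, are the bond orders and charges, at B3LYP-D3(BJ)/def2-SVP. How high is the climb? The calculation gives a barrier of 93.8 kcal/mol in electronic energy at B3LYP-D3/TZVP in the gas phase (above the separate reactants, each as the data set optimised it on its own). On that height: the blind forecast of 90.0 kcal/mol for the barrier in electronic energy at B3LYP-D3/TZVP in the gas phase (above the separate reactants, each as the data set optimised it on its own) came out 3.8 kcal/mol too low. How do the two sides compare? The calculation gives a reaction energy in electronic energy at B3LYP-D3/TZVP in the gas phase (between the molecules of the two sides, each as the data set optimised it on its own) that comes to 22.1 kcal/mol. And for the way back, the calculation gives a reverse barrier of 71.8 kcal/mol in electronic energy at B3LYP-D3/TZVP in the gas phase (above the separate products, each as the data set optimised it on its own).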